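The path starts at its reactant end, with every bond still as drawn in `[CH2:4]=[C:1](C)[C:7](=[N+:2]=[N-:5])c1ccccc1F`. C7 bears a phenyl ring with a fluorine atom next to the point of attachment, and it is joined to C1 and to the diazo nitrogens: N2 stands on C7, and N5 is the terminal nitrogen. C1 carries a methyl group and a double bond to the methylene end C4. C4 and N5 are the two ends of the chain C4, C1, C7, N2, N5, and as drawn they share no bond. The whole change reads `C[C:1](=[CH2:4])[C:7](c1ccccc1F)=[N+:2]=[N-:5]>>C[C:1]1=[C:7](c2ccccc2F)[N:2]=[N:5][CH2:4]1`. As drawn, from left to right, this step is a 1,5-electrocyclisation of a vinyldiazo compound to a 3H-pyrazole.

Bond orders are Wiberg bond orders in the IAO basis. In the drawing, C4-N5 forms. C1-C7 rises to a double bond, and C4-C1 and C7-N2 drop to single bonds. N2 carries the formal positive charge in the reactant and N5 the formal negative charge; both formal charges are gone on the other side. The product `CC1=C(c2ccccc2F)N=NC1` holds a five-membered ring with two adjacent nitrogen atoms, a methyl group on one ring carbon and the fluorinated phenyl ring on the next. What follows is electronic energy at B3LYP-D3(BJ)/def2-SVP in the gas phase wherever nothing else is named, with each barrier counted from the minimum at the reactant end of the path.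

Along the path, the atoms to look at are C4 and N5. How long is C4-N5 on the climb, and how high does the energy stand there? 24% into the stretch of the path in which the bonds change, the electronic energy at B3LYP-D3(BJ)/def2-SVP in the gas phase stands at 19.9 kcal/mol above the minimum at the reactant end of the path; C4-N5 is 2.38 Å long (bond order 0.23).

Where does the transition state lie? The transition state comes at 40% of the stretch of the path in which the bonds change.

And how far has the bond change come at that saddle point? Judged by how far the bond change has come at the transition state, 37% (under 40% early, over 60% late), the transition state is early; the per cent of the stretch says where it lies on the way, which is another measure.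

How high is that transition state? The calculation gives a 22.4 kcal/mol barrier in electronic energy above the minimum at the reactant end of the path at B3LYP-D3(BJ)/def2-SVP in the gas phase. Beside it stands a 23.4 kcal/mol barrier in electronic energy above the minimum at the reactant end of the path at ωB97M-V/def2-TZVP//B3LYP-D3(BJ)/def2-SVP in the gas phase. The path has a single stage.

At which point of the stretch has the change in C4-N5 reached its middle? C4-N5 is half changed at 49% of the stretch of the path in which the bonds change.

Now back to C4 and N5. How long is C4-N5 at the close of the stretch, and where does the energy stand there? 99% into the stretch of the path in which the bonds change, the electronic energy at B3LYP-D3(BJ)/def2-SVP in the gas phase stands at 7.1 kcal/mol below the minimum at the reactant end of the path; C4-N5 is 1.57 Å long (bond order 0.97). At 99% of that stretch the path is not yet at its end: the energy there lies 4.9 kcal/mol above the minimum at the product end of the path. For the whole step the calculation gives a -12.0 kcal/mol reaction energy in electronic energy between the minima at the two ends of the path at B3LYP-D3(BJ)/def2-SVP in the gas phase.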